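The moving part in each case is a single bond between two rings. Compound P, `[cH:2]1[c:7](-[c:1]2[n:4](c(=O)c3c(cccc3)[c:5]2[Br:9])[CH3:8])[c:6](ccc1)[CH2:3]C=O`, turns about C1-C7, and compound Q, `[CH3:16][n:17]1[c:20]([c:15]([Br:12])cn1)-[c:18]1[c:11]([O:19]C)ccc(NC(Nc2ccc(cc2)C(C)C)=O)[cH:13]1`, turns about C18-C20. In each the step is a biaryl-type turn through the plane. Each axis joins a benzene ring to a ring holding nitrogen: a fused ring with a carbonyl group in compound P, a pyrazole in compound Q. The source of both energies and geometries is OrbMol v2 (a neural network potential). At the axis, the ring holding nitrogen brings the same pair of neighbours in both molecules, and the benzene ring brings one shared neighbour and one that differs, attached through carbon in compound P and through oxygen in compound Q. The molecules differ in more than the groups next to the axis. Compound P carries a fused benzene ring and an aldehyde at the end of its side chain, while compound Q carries a urea link to a benzene ring with an isopropyl group.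

Four neighbours frame each axis. Around C1-C7 of compound P, C6 bears a methylene carbon, C2 bears a hydrogen, N4 bears a methyl group and C5 bears a bromine. At the crossing these pair off along two edges. At the top of the barrier N4 of compound P faces C2 and C5 faces C6. The twist about C1-C7 of compound P moves from about 80° through 7° at the top of the barrier to about 80°. At the top of the barrier the torsion angle N4-C1-C7-C6 of compound P comes to 180°. Each edge then has its own nearest contact. Where N4 of compound P passes C2, the nearest approach is H8···H2 at 2.08 Å. Where C5 of compound P passes C6, Br9···H3 closes to 2.53 Å at the top of the barrier. The axis and the angle beside it respond as well. C1-C7 of compound P is 1.49 Å in the starting form, 1.51 Å at the top of the barrier and 1.49 Å in the final form. The angle C1-C7-C2 of compound P moves from 119° through 114° at the top of the barrier to 118°.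

Compound Q follows the same sequence. Around C18-C20 of compound Q, C13 bears a hydrogen, C11 bears a methoxy group, N17 bears a methyl group and C15 bears a bromine. At the top of the barrier C11 of compound Q faces N17 and C13 faces C15. At the top of the barrier the twist about C18-C20 of compound Q comes to 0°; it is about 60° in the starting form and about 60° in the final form. The torsion C11-C18-C20-C15 of compound Q measures 180° at the top of the barrier. Its two edges again give one contact apiece. On the edge where C11 of compound Q faces N17, the closest contact at the top of the barrier is O19···H16 at 2.31 Å. At the top of the barrier, where C13 of compound Q meets C15, H13···Br12 is down to 2.33 Å. The frame around the axis responds in the same manner. At the top of the barrier C18-C20 of compound Q comes to 1.50 Å; it is 1.47 Å in the starting form and 1.47 Å in the final form. The angle C11-C18-C20 of compound Q moves from 121° through 128° at the top of the barrier to 121°.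

Which molecule, with these edges, has the higher barrier? The scale is gas-phase electronic energy, from the starting form. The calculation finds a barrier of 40.8 kcal/mol for compound P and a barrier of 16.3 kcal/mol for compound Q. One starting conformer of each molecule was followed. Counted from the start, the final form of compound P is 1.8 kcal/mol higher. A barrier of 39.0 kcal/mol for the way back of compound P completes that profile. End minus start of compound Q is 0.1 kcal/mol, too little to call one the lower. The potential approximates ωB97M-V with def2-TZVPD. Both profiles rest on three points per molecule: the starting form, the top of the barrier and the final form. Each molecule has one computed transition state here, and more may exist. Taking the two tops together gives the comparison. Compound Q passes over a barrier 24.5 kcal/mol lower than that of compound P.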